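Let us put on the board what the forecaster could see, and what not. It had the two drawn structures, the list of the bonds that change, the chair shape asked about, and no number of the calculation. The reactant is `c1coc(/[CH:5]=[CH:3]\[O:7][CH2:1][CH:2]=[CH2:6])c1` and the product is `c1coc([C@H:5]([CH2:6][CH:2]=[CH2:1])[CH:3]=[O:7])c1`. We read the drawing together. O7 links the allyl part, C1 to C2 to C6, with the vinyl part, C3 and C5, and C5 carries the furan ring. O7-C1 breaks. C5-C6 forms. C3-O7 rises to a double bond, the carbonyl of the aldehyde. C1-C2 rises to a double bond as well. C5-C3 drops to a single bond, and C2-C6 drops to a single bond. The six reacting atoms close a ring at the transition state, a chair.

Now the reasoning from the structures alone. The forecaster reasoned that C5 would take on radical or partly cationic character on the way up, and that the furan ring would conjugate with it. It reasoned that the barrier should therefore lie somewhat under that of an unsubstituted allyl vinyl ether. The forecaster pictured the carbon-oxygen bond breaking ahead of the carbon-carbon bond making, so it expected O7-C1 to be clearly stretched and C5-C6 to stand only a little wider than that. The forecaster thought that the gain of a carbonyl should pull the transition state toward the reactant side, but it judged that bond making and bond breaking would be roughly balanced. Its guess for the position was therefore central.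

We turn to the optimised saddle point and begin with the breaking bond. We start from O7-C1 at 1.42 Å at the reactant end of the path. The chair has O7-C1 at 2.04 Å at the transition state. On this distance, the forecast of 2.00 Å for O7-C1 was 0.04 Å too short, which counts as a hit. Next we look across the ring at the new bond, where the calculation finds C5-C6 at 2.52 Å. The forecast of 2.25 Å for C5-C6 was 0.27 Å too short.

How far along are the two bonds? A word on definitions before we answer: charges are IAO charges and bond orders are Wiberg bond orders in the IAO basis. In the computed structure O7-C1 has covered 62% of the way to its product bond order at the transition state, while C5-C6 has covered 24% of the way to its product bond order. Bond breaking thus leads, as the forecaster pictured, but making and breaking are less balanced than it guessed. We also note that on average the two forming and breaking bonds stand at 43% of their change in bond order. As to where the saddle point lies on the path, the blind forecast that the transition state would be central holds: this is a central transition state.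

That leaves the height of the climb. Our convention on the board: barriers are counted from the reactant at its lowest located minimum; unless something else is named they are given in electronic energy, in the gas phase, at B3LYP-D3(BJ)/def2-SVP. The chair comes out with a 24.8 kcal/mol barrier in electronic energy above the reactant at its lowest located minimum at B3LYP-D3(BJ)/def2-SVP in the gas phase. The blind forecast of 26.0 kcal/mol for the barrier in electronic energy above the reactant at its lowest located minimum at B3LYP-D3(BJ)/def2-SVP in the gas phase was 1.2 kcal/mol too high, which counts as a hit.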